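The forecaster saw the structures, the list of bonds that change, the level and the medium; it saw no number of the calculation. Its task was to estimate a barrier, the lengths of the two new contacts and the position of the transition state on the path. The reaction as drawn is `COC(=O)C[C:5]#[N+:8][S-:9].c1csc([CH:2]=[CH2:3])n1>>COC(=O)C[C:5]1=[N:8][S:9][C@H:2](c2nccs2)[CH2:3]1`. The step drawn here, read from left to right, is a 1,3-dipolar cycloaddition of a nitrile sulfide to an alkene. Partner A is `COC(=O)C[C:5]#[N+:8][S-:9]`, which bears C5, N8 and S9, and partner B is `[CH2:3]=[CH:2]c1nccs1`, which bears C2 and C3.

In partner A, C5 is joined by a triple bond to N8, which carries the formal positive charge, and N8 is joined to S9, which carries the formal negative charge. C5 also bears a methylene group, and that methylene leads to the methyl ester. In partner B the vinyl group is attached to the thiazole ring through C2, and C3 is its terminal methylene end. The drawn product holds a new five-membered ring made of one sulfur, one nitrogen and three carbons. Both formal charges are gone in the product. Two bonds form: C5-C3 and S9-C2. The sulfur of partner A thus ends up bonded to the carbon that carries the thiazole ring, and the carbon of partner A ends up bonded to the terminal carbon. C3-C2 drops to a single bond, and C5-N8 is drawn as a double bond in the product. C2 becomes a stereocentre. The ester side chain on C5 and the thiazole ring on C2 stand outside the list of changing bonds.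

The forecaster pictured partner A as a high-energy dipole that decomposes easily. It reasoned that such a dipole would have small frontier-orbital gaps toward alkenes, and it derived its barrier from that thought. The forecaster reasoned that C5-C3 would already be forming at the saddle point. It argued that S9-C2 should remain long because of the larger covalent radius of sulfur and its later engagement. The forecaster assumed an exothermic ring closure from a linear dipole, and it concluded that the transition state should sit early on the path. Both reactants were expected to be still largely intact geometrically at that point.

The calculation locates a saddle point with a single imaginary frequency of 336i cm-1. The contact between the two carbons is C5-C3 measuring 2.22 Å at the transition state. The forecast of 2.25 Å for C5-C3 came out 0.03 Å too long, which counts as a hit. The contact to sulfur is S9-C2 measuring 2.93 Å. The forecast of 2.60 Å for S9-C2 came out 0.33 Å too short. The product structure has C5-C3 measuring 1.52 Å at the product end of the path and S9-C2 measuring 1.88 Å.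

Energies come next. Barriers are counted from the complex of the two partners; unless something else is named they are given in electronic energy, in the gas phase, at ωB97M-V/def2-TZVP//B3LYP-D3(BJ)/def2-SVP. For the whole step the calculation arrives at a reaction energy in electronic energy between the minima at the two ends of the path at ωB97M-V/def2-TZVP//B3LYP-D3(BJ)/def2-SVP in the gas phase that comes to -48.2 kcal/mol. The barrier in electronic energy above the complex of the two partners in the gas phase, always with the saddle point and the minima on both sides as optimised at B3LYP-D3(BJ)/def2-SVP, comes to 7.2 kcal/mol at B3LYP-D3(BJ)/def2-SVP, 6.7 kcal/mol at B3LYP-D3(BJ)/6-31G(d), 7.9 kcal/mol at B3LYP-D3(BJ)/def2-TZVP, 6.1 kcal/mol at PBE0-D3(BJ)/def2-SVP and 10.6 kcal/mol at ωB97M-V/def2-TZVP. The blind forecast of 13.0 kcal/mol for the barrier in electronic energy above the complex of the two partners at ωB97M-V/def2-TZVP//B3LYP-D3(BJ)/def2-SVP in the gas phase came out 2.4 kcal/mol too high.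

Reaching the saddle-point shape costs each partner energy, and the electronic distortion energy of partner A at B3LYP-D3(BJ)/def2-SVP in the gas phase, 12.4 kcal/mol, is larger than that of partner B, 3.3 kcal/mol. Against these costs stands an electronic interaction energy of -16.3 kcal/mol between the two distorted partners at the transition state at B3LYP-D3(BJ)/def2-SVP in the gas phase.

For the bonds themselves, by bond order is meant the Wiberg bond order in the IAO basis, by charge the IAO charge, at B3LYP-D3(BJ)/def2-SVP. The two new bonds show a C5-C3 bond order of 0.28 at the transition state and an S9-C2 bond order of 0.18. The two bonds already present in the partners show a C5-N8 bond order of 2.18 and a C3-C2 bond order of 1.61. C5-C3 has covered 28% of the way to its product bond order, and S9-C2 has covered 19% of the way to its product bond order. On average the two forming bonds stand at 24% of their change in bond order, with a synchronicity of 0.81 at the transition state. C5-C3 makes up 87% of the stretching of the two forming bonds in the imaginary mode, and S9-C2 makes up 13% of the stretching of the two forming bonds in the imaginary mode. Along the path the bonds change in one stage, and along the path C5-C3 changes before S9-C2. The blind forecast that the transition state would be early holds: the saddle point is early.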